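`COC(OC)[C@H:2]([CH:4]=[CH2:5])[N+:3](C)(C)[O-:6]>>COC(OC)/[CH:2]=[CH:4]\[CH2:5][O:6][N:3](C)C`

`CCOC(=O)[C@H:2]([CH:4]=[CH2:5])[N+:3](C)(C)[O-:6]>>CCOC(=O)/[CH:2]=[CH:4]\[CH2:5][O:6][N:3](C)C`

Taken from left to right as drawn, each of the two reactions is a [2,3]-Meisenheimer rearrangement of an allylic amine oxide.

Both reactions share the same reacting core. On the left-hand side stands an amine oxide: N3 carries a positive charge, two methyl groups, C2 and O6, which carries a negative charge, and C2 also holds a vinyl unit in which C4 is double-bonded to the end carbon C5. On the right-hand side stands an uncharged open chain that runs from N3 through O6, C5 and C4 to C2. The right-hand side has a new bond, C5-O6, that the left-hand side lacks, and C2-N3 is gone. C4-C2 rises to a double bond, and C5-C4 drops to a single bond. That new double bond is drawn cis, with C5 and the group on C2 on the same side of it.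

One group differs between the two reactions: the one on C2. The dimethoxymethyl member has a carbon there bearing two methoxy groups; the ethoxycarbonyl member has an ester group, joined through its carbonyl carbon. On both sides this group sits directly on C2, an atom whose bonds change. On the right-hand side, C2 is one end of the new double bond.

The four numbers rest on the structures optimised at B3LYP-D3(BJ)/def2-SVP; the reaction energies compared are electronic ones, for the gas phase; which member has the lower, that is the more negative, reaction energy is said only for differences above 1.0 kcal/mol; a reaction energy is, for both members, the difference between the reactant and the product, each at its lowest located minimum, left-hand side subtracted from right-hand side.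

At B3LYP-D3(BJ)/def2-SVP the reaction energy of the dimethoxymethyl member is -16.1 kcal/mol and that of the ethoxycarbonyl member -19.3 kcal/mol; the difference comes to 3.2 kcal/mol, and the lower value belongs to the ethoxycarbonyl member.

At ωB97M-V/def2-TZVP, -12.2 kcal/mol is computed as the reaction energy of the dimethoxymethyl member, -15.4 kcal/mol as that of the ethoxycarbonyl member: a difference of 3.2 kcal/mol, and the ethoxycarbonyl member lies lower.

The ethoxycarbonyl member's reaction energy less the dimethoxymethyl member's equals the energy of an exchange on paper, in which the ethoxycarbonyl member's reaction runs forwards and the dimethoxymethyl member's backwards.

Between B3LYP-D3(BJ)/def2-SVP and ωB97M-V/def2-TZVP the shifts in reaction energy are +3.9 kcal/mol for the dimethoxymethyl member, +3.9 kcal/mol for the ethoxycarbonyl member; the difference is -3.2 kcal/mol both times: unchanged to the tenth.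

In this class, where 128 pairs of 81 reactions are counted, the median sizes are 2.7 kcal/mol for the shift of a reaction energy and 0.7 kcal/mol for the change of a difference; in eight pairs out of ten the change stays at 1.2 kcal/mol or less; a lower member can be named at B3LYP-D3(BJ)/def2-SVP in 81 pairs: at ωB97M-V/def2-TZVP the same member is lower in 63, the other in none, and the call is too close in 18; this pair is one of the pairs counted for the class.

In the case of one more pair from this class, take the difference at ωB97M-V/def2-TZVP to be its value at B3LYP-D3(BJ)/def2-SVP: within 1.2 kcal/mol of that value eight times out of ten; the lower member stays the lower in 63 of 81 pairs that can be ranked; one reaction energy alone shifts by 2.7 kcal/mol in the median, at least double the 0.7 kcal/mol of a difference; the accuracy of either level is not what these counts test.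

The rule holds exactly here: the difference is the same to the tenth at both settings; and the ethoxycarbonyl member keeps the lower reaction energy from B3LYP-D3(BJ)/def2-SVP to ωB97M-V/def2-TZVP.

How often such an estimate holds was counted on some computed cases of the class; for further cases it may hold less often.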